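In `F[Si:5](F)(F)[CH2:9]/[CH:8]=[CH:1]/Oc1ccccc1` a trifluorosilyl group sits on the methylene carbon C9, C9 is joined to C8, and C8 is double-bonded to C1, the carbon that bears the phenoxy group. The step as drawn is `F[Si:5](F)(F)[CH2:9]/[CH:8]=[CH:1]/Oc1ccccc1>>F[Si:5](F)(F)[C@@H:1](Oc1ccccc1)[CH:8]=[CH2:9]`. The step drawn here, read from left to right, is a 1,3-silyl shift of an allylsilane. Si5 starts on C9 and ends on C1, the carbon with the phenoxy group: Si5-C1 forms and Si5-C9 breaks in the same step. C9-C8 rises to a double bond, and C8-C1 drops to a single bond. Two questions are open from the drawing alone. How far has each of the two silicon-carbon bonds come at the saddle point, and where between reactant and product does that point lie?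

The optimised saddle point has 2.15 Å for Si5-C1 and 2.23 Å for Si5-C9 at the transition state. The bond that breaks starts from Si5-C9 at 1.85 Å at the reactant end of the path, and the bond that forms ends at Si5-C1 at 1.90 Å at the product end of the path. Which of the two has come further? Charges are IAO charges and bond orders are Wiberg bond orders in the IAO basis, at B3LYP-D3(BJ)/def2-SVP. The saddle point shows an Si5-C1 bond order of 0.36 at the transition state and an Si5-C9 bond order of 0.31. In terms of progress, Si5-C1 has covered 44% of the way to its product bond order, and Si5-C9 has covered 65% of the way to its product bond order. Si5-C9 is further along than Si5-C1 at the transition state. On average the two forming and breaking bonds stand at 54% of their change in bond order at the transition state, and the saddle point is central. The path has a single stage.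

What happens to the charges on the three atoms involved in the transfer? The migrating centre has Si5 with a charge of 1.77 e at the reactant end of the path and then Si5 with a charge of 1.76 e at the transition state. The methylene end has C9 with a charge of -0.58 e at the reactant end of the path and then C9 with a charge of -0.46 e at the transition state. The end bearing the phenoxy group has C1 with a charge of 0.06 e at the reactant end of the path and then C1 with a charge of -0.12 e at the transition state.

How high is the climb, and where does the step end? The setting, unless another is named: free energy (low modes after Grimme, 1 M), PBE0-D3(BJ)/def2-TZVP//B3LYP-D3(BJ)/def2-SVP, the gas phase; a barrier is measured from the minimum at the reactant end of the path. The calculation gives a barrier in free energy (low modes after Grimme, 1 M) above the minimum at the reactant end of the path at PBE0-D3(BJ)/def2-TZVP//B3LYP-D3(BJ)/def2-SVP in the gas phase that comes to 49.4 kcal/mol. The step closes with a reaction energy in free energy (low modes after Grimme, 1 M) between the minima at the two ends of the path at PBE0-D3(BJ)/def2-TZVP//B3LYP-D3(BJ)/def2-SVP in the gas phase that comes to 12.4 kcal/mol.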